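Notes to self on one ring closure, starting from the drawing. The reactant is `[H]\[O+]=[C-]/C=C(N)\C(C)=N\N`, with labels `[H]\[O+:1]=[C-:4]/[CH:5]=[C:3](N)\[C:6](C)=[N:2]\N`. C4 carries the formal negative charge and is drawn doubly bonded to O1, which bears a hydrogen and the formal positive charge. C4 is joined to C5, a carbon with one hydrogen, and C5 is drawn doubly bonded to C3. C3 carries an amino group and is joined by a single bond to C6. C6 carries a methyl group and is drawn doubly bonded to N2, which bears an amino group of its own. So the chain runs C4, C5, C3, C6, N2, and its two ends are not bonded to each other.

The product is `C[c:6]1[c:3](N)[cH:5][c:4]([OH:1])[n:2]1N`, a ring of five atoms as drawn, with a hydroxyl group on C4, the amino groups still on C3 and N2, and the methyl group still on C6. One bond is new: N2-C4 forms. The other bonds of the chain and C4-O1 are redistributed along with it. At the saddle point the reacting atoms form a ring of five atoms.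

Geometries: the saddle point and the minima on both sides of it were optimised at B3LYP-D3(BJ)/def2-SVP in the gas phase. All other levels are single points on those geometries.

Questions to keep open while reading on. How high is the barrier for closing N2-C4? How much does that number move when the level changes? What does the dispersion term do to it?

Convention for everything below: unless something else is named, an energy here is an electronic energy at B3LYP-D3(BJ)/def2-SVP in the gas phase, and a barrier is counted from the minimum at the reactant end of the path.

Shifts come ahead of the absolute values, starting with the dispersion term, since that changes nothing else in the method name. According to the calculation, at B3LYP-D3(BJ)/def2-SVP, in electronic energy, the D3(BJ) dispersion term moves the barrier, counted from the minimum at the reactant end of the path, by 0.3 kcal/mol, which counts as about the same.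

Next, a different level with the triple-zeta basis set: going from B3LYP-D3(BJ)/def2-SVP to M06-2X/def2-TZVP//B3LYP-D3(BJ)/def2-SVP, in electronic energy in the gas phase, moves the barrier, counted from the minimum at the reactant end of the path, by 0.3 kcal/mol, which counts as about the same.

Then the third level, same basis set as the previous one: going from B3LYP-D3(BJ)/def2-SVP to ωB97M-V/def2-TZVP//B3LYP-D3(BJ)/def2-SVP, in electronic energy in the gas phase, moves the barrier, counted from the minimum at the reactant end of the path, by 0.5 kcal/mol, which counts as about the same.

Now the barriers themselves, in the same order of levels: on the geometries optimised at B3LYP-D3(BJ)/def2-SVP, the saddle point's and those of the minima on both sides, the barrier in electronic energy above the minimum at the reactant end of the path in the gas phase comes to 3.6 kcal/mol at B3LYP-D3(BJ)/def2-SVP, 3.4 kcal/mol at B3LYP/def2-SVP, 3.4 kcal/mol at M06-2X/def2-TZVP and 3.1 kcal/mol at ωB97M-V/def2-TZVP.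

Reaction energies get their own paragraph. At the geometry's own level the ring closure comes with a -63.7 kcal/mol reaction energy in electronic energy between the minima at the two ends of the path at B3LYP-D3(BJ)/def2-SVP in the gas phase. Switching off the dispersion term leaves a -64.2 kcal/mol reaction energy in electronic energy between the minima at the two ends of the path at B3LYP/def2-SVP//B3LYP-D3(BJ)/def2-SVP in the gas phase. The next level yields a -66.0 kcal/mol reaction energy in electronic energy between the minima at the two ends of the path at M06-2X/def2-TZVP//B3LYP-D3(BJ)/def2-SVP in the gas phase. For the remaining level I have a -64.1 kcal/mol reaction energy in electronic energy between the minima at the two ends of the path at ωB97M-V/def2-TZVP//B3LYP-D3(BJ)/def2-SVP in the gas phase.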